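How high is the barrier for this step, `CNC(=O)[C:9](/[CH:8]=[CH:6]/CCC[CH:1]=[CH2:3])=[CH2:2]>>CNC(=O)[C:9]1=[CH:8][C@@H:6]2CCC[C@H:1]2[CH2:3][CH2:2]1`, and what does its transition state look like?

The forecaster thought of C2, C9, C8 and C6 as a diene carrying the amide on C9, and of C1 and C3 as the alkene it would meet. Before we follow that reasoning, read the drawing with me. The left side is one open chain. The amide sits on C9, C2 is a methylene end, and three tether carbons link C6 to C1. Two bonds form, C6-C1 and C2-C3. C2-C3 closes the six-membered ring, and C6-C1 closes the five-membered ring. In the drawn product, C8-C9 rises to a double bond, while C6-C8, C9-C2 and C1-C3 each drop to a single bond.

As drawn, from left to right, this step is an intramolecular Diels-Alder reaction.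

Now back to the forecaster's thinking. The forecaster reasoned that both partners were only weakly activated. It also reasoned that closing the tether into a five-membered ring would cost conformational freedom, and it expected that cost to add to the barrier. For the lengths, the forecaster reasoned that the amide on C9 would draw electron density out of the diene and leave C2 the most electrophilic site. The alkyl substituent on C1 should make C3 the more nucleophilic end. The forecaster expected these two effects to reinforce each other at C2-C3. That bond should be the shorter of the two at the transition state, and C6-C1 should stay longer because it joins two substituted carbons held by the tether. It expected both bonds to stand well beyond the reactant separation yet short of their final lengths, and it concluded that the transition state would be central between reactant and product.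

Now we can open the calculation, taking one question at a time. For the energies, what follows is free energy (low modes after Grimme, 1 atm) at M06-2X/def2-TZVP on geometries from B3LYP-D3(BJ)/def2-SVP in the gas phase wherever nothing else is named, with each barrier counted from the reactant at its lowest located minimum. The calculation gives a barrier in free energy (low modes after Grimme, 1 atm) above the reactant at its lowest located minimum at M06-2X/def2-TZVP//B3LYP-D3(BJ)/def2-SVP in the gas phase that comes to 26.8 kcal/mol. The blind forecast of 30.0 kcal/mol for the barrier in free energy (low modes after Grimme, 1 atm) above the reactant at its lowest located minimum at M06-2X/def2-TZVP//B3LYP-D3(BJ)/def2-SVP in the gas phase lies 3.2 kcal/mol over the calculated value. The step as a whole comes with a reaction energy of -29.2 kcal/mol in free energy (low modes after Grimme, 1 atm) between the separate, relaxed molecules of the two sides at M06-2X/def2-TZVP//B3LYP-D3(BJ)/def2-SVP in the gas phase.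

Next, look at the saddle point itself, which has a single imaginary frequency of 466i cm-1. Along the path the bonds change in one stage. At the saddle point the ring fusion at C6-C1 is trans. The optimised structure has a C6-C1 distance of 2.30 Å at the transition state. The forecast of 2.32 Å for C6-C1 is 0.02 Å longer than the calculated value and counts as a hit. For the other new bond, the same structure has a C2-C3 distance of 2.22 Å. The forecast of 2.22 Å for C2-C3 is exactly the calculated value and counts as a hit. The product end of the path gives the yardstick, with a C6-C1 distance of 1.53 Å at the product end of the path and a C2-C3 distance of 1.54 Å.

To ask how far the bonds have come, we need one more convention: by bond order is meant the Wiberg bond order in the IAO basis, by charge the IAO charge, at B3LYP-D3(BJ)/def2-SVP. The saddle point shows a C6-C1 bond order of 0.30 at the transition state and a C2-C3 bond order of 0.38. The same saddle point has a C6-C8 bond order of 1.53, a C9-C2 bond order of 1.47 and a C1-C3 bond order of 1.54. The drawn single bond of the diene shows a C8-C9 bond order of 1.31. On average the two forming bonds stand at 34% of their change in bond order. The blind forecast that the transition state would be central does not hold: this is an early transition state.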